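The bonds to make and break are named by the labels on this drawing: `CS(=O)(=O)[C-:5]([N+:9](C)=[CH2:8])[C:3](C1OCCO1)=[O:7]>>CS(=O)(=O)[C:5]1=[C:3](C2OCCO2)[O:7][CH2:8][N:9]1C`.

As drawn, from left to right, this step is a ring closure of an acyl azomethine ylide to a 4-oxazoline.

On the left stands one molecule, open-chain in its reacting part, with two formal charges: a minus on C5 and a plus on N9. N9 is an iminium nitrogen, double-bonded to the methylene carbon C8, and C3 is a ketone carbon, double-bonded to O7. On the right stands one neutral molecule with a five-membered ring made of C5, C3, O7, C8 and N9, and neither formal charge remains. The one new bond is C8-O7, which joins the ketone oxygen to the methylene carbon and closes the ring. As drawn, no pair of atoms loses its bond outright; the other changes are changes of bond type. N9-C8 drops to a single bond. C3-O7 drops to a single bond as well, and O7 becomes a ring oxygen of the ether type. C5-C3 rises to a double bond inside the new ring. C5 carries a methylsulfonyl group, and C3 carries a dioxolane ring, a five-membered acetal joined through the carbon between its two oxygens. These two groups stand on the two carbons of the new double bond. N9 carries a methyl group, and C8 carries two hydrogens.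

The two reaction energies told here are taken between the reactant and the product, each at its lowest located minimum, as the product side's energy less the reactant side's; the class is one in which one molecule becomes another; energies, geometries and harmonic frequencies alike come from B3LYP-D3(BJ)/def2-SVP, gas phase; 298.15 K, every species an ideal gas at 1 atm; the entropy term means minus the temperature times the entropy of the product side less that of the reactant side, so lost entropy shows as a plus. For this step the calculation gives a reaction energy of -7.5 kcal/mol in electronic energy and of -6.8 kcal/mol in free energy: its correction is +0.7 kcal/mol. The correction splits into +0.8 kcal/mol from zero-point energy and thermal enthalpy and -0.1 kcal/mol from the entropy term. Taking every class together, over 17,607 computed steps in which one molecule becomes another, none larger than 26 non-hydrogen atoms, the median correction is +0.1 kcal/mol, four in five from -1.6 kcal/mol to +3.1 kcal/mol; where no class is known, the rule by the count of molecules adds nothing to the electronic reaction energy; keep a margin of 3.0 kcal/mol. The 55 steps counted for this class have their median correction at +1.3 kcal/mol, and four in five of the corrections lie between +0.8 kcal/mol and +1.8 kcal/mol; this step's own correction lies under that range. The class's own rule puts the reaction energy in free energy of a further step of the class at its electronic reaction energy plus 1.3 kcal/mol, margin 0.5 kcal/mol, that range's farthest reach from its median, which covers at least four in five of the counted steps; the margins told here describe the correction's spread, not the reaction energy's accuracy. Here the rule by the count of molecules leaves -7.5 kcal/mol as it stands, and the calculation gives -6.8 kcal/mol: a gap of 0.7 kcal/mol, inside that rule's margin of 3.0 kcal/mol. The class's rule yields -7.5 kcal/mol plus 1.3 kcal/mol, that is -6.2 kcal/mol, and leaves 0.6 kcal/mol to the computed -6.8 kcal/mol: outside the class's margin of 0.5 kcal/mol; of the two the class's rule lands nearer. B3LYP-D3(BJ)/def2-SVP puts this step's electronic reaction energy too high: on the same geometries ωB97M-V/def2-TZVP gives -15.0 kcal/mol.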